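Start from `CC(C)[C:9]1=[CH:4][CH:3]=[CH:8][C@@H:1]1[SiH3:7]`, a five-membered carbon ring with a silyl group and an isopropyl group on neighbouring carbons: two paths leave this same structure, and they differ in the carbon that receives the silyl group. C1 carries the silyl group and has two ring neighbours. One is C9, which bears the isopropyl group. The other is C8, which bears a hydrogen.

Path 2 sends the silyl group to C9, drawn as `CC(C)[C:9]1=[CH:4][CH:3]=[CH:8][C@@H:1]1[SiH3:7]>>CC(C)[C@@:9]1([SiH3:7])[CH:4]=[CH:3][CH:8]=[CH:1]1`. Si7-C1 breaks and Si7-C9 is the new bond. The product carries both groups on one carbon, and the ring double bonds move with the shift: C9-C4 and C3-C8 drop to single bonds, while C1-C8 and C4-C3 rise to double bonds.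

Path 1 sends the silyl group to C8, drawn as `CC(C)[C:9]1=[CH:4][CH:3]=[CH:8][C@H:1]1[SiH3:7]>>CC(C)[C:9]1=[CH:1][C@H:8]([SiH3:7])[CH:3]=[CH:4]1`. This drawing starts from the mirror image of the reactant shown earlier, but either enantiomer can take either path. Again Si7-C1 breaks, and here Si7-C8 is the new bond. The isopropyl group stays on a ring double bond in the product. C8-C3 and C4-C9 drop to single bonds, while C1-C9 and C3-C4 rise to double bonds.

What I want to know is plain. How far has the silyl group got at each transition state? How high is each barrier above the shared reactant? Does the carbon with the isopropyl group give a barrier of its own, or do the two come out level? And where do the two products lie next to the reactant?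

Begin with the moving group, and with the yardstick for it: bond orders are Wiberg bond orders in the IAO basis, at B3LYP-D3(BJ)/def2-SVP. Take the silyl group on its way to C8: Si7-C8 has covered 51% of the way to its product bond order at the transition state of path 1. Now take its way to C9, the carbon with the isopropyl group: Si7-C9 has covered 53% of the way to its product bond order at the transition state of path 2.

Next come the energies. What follows is electronic energy at ωB97M-V/def2-TZVP on geometries from B3LYP-D3(BJ)/def2-SVP in the gas phase, with each barrier counted from the reactant at its lowest located minimum, wherever nothing else is named. Both barriers start from the reactant drawn above, and the calculation sets them side by side: the barrier in electronic energy above the reactant at its lowest located minimum at ωB97M-V/def2-TZVP//B3LYP-D3(BJ)/def2-SVP in the gas phase on path 1, 13.2 kcal/mol, and that on path 2, 13.1 kcal/mol, are about the same. Put as a gap, the barrier in electronic energy above the reactant at its lowest located minimum at ωB97M-V/def2-TZVP//B3LYP-D3(BJ)/def2-SVP in the gas phase of path 2 and that of path 1 lie 0.1 kcal/mol apart, which counts as about the same. On the choice between the two shifts, path 2 and path 1 lie too close to name a winner.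

Now the saddle points themselves, each taken on its own path. In the computed profiles, the transition state is central in both paths. Laid next to each other at that point, the two paths are about the same in the mean share of their change in bond order that the two forming and breaking bonds have made, the share of its change in bond order that Si7-C1 has made and the synchronicity, all at the transition state.

The clear difference lies in what comes out of the two shifts. One product has the silyl group on C9, next to nothing but ring carbons and the isopropyl group. The other has it on C8, with a hydrogen beside it. Set against the reactant, the reaction energy in electronic energy between the reactant and the product, each at its lowest located minimum at ωB97M-V/def2-TZVP//B3LYP-D3(BJ)/def2-SVP in the gas phase on path 2, 3.3 kcal/mol, is higher than that on path 1, -0.2 kcal/mol.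

The barriers also have a second reading: the barrier in electronic energy above the reactant at its lowest located minimum at B3LYP-D3(BJ)/def2-SVP in the gas phase on path 1, 14.6 kcal/mol, and that on path 2, 14.7 kcal/mol, are about the same.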